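`CC[C@@H]1[C@@H](C=O)[C@H:6]2[N:2]=[N:1][C@:9]1(C)[N:5]=[N:8]2>>CC[C@@H]1[C@@H](C=O)[CH:6]=[N:2][N:1]=[C:9]1C.[N:8]#[N:5]`

`CO[C@@H]1[C@@H](C=O)[C@H:6]2[N:2]=[N:1][C@:9]1(C)[N:5]=[N:8]2>>CO[C@@H]1[C@@H](C=O)[CH:6]=[N:2][N:1]=[C:9]1C.[N:8]#[N:5]`

Read from left to right, both reactions drawn here are of one class: each is a retro-Diels-Alder loss of dinitrogen from the bridged adduct of an azine and an alkene or allene.

Common to the ethyl member and the methoxy member is a bicyclic cage: three bridges, each two atoms long, span two bridgehead carbons. The bridgeheads are C6, which bears a hydrogen, and C9, which bears a methyl group. One bridge is N2 and N1, joined by a double bond, with N2 on C6 and N1 on C9. Another is N8 and N5, also joined by a double bond, with N8 on C6 and N5 on C9. The third is a pair of saturated carbons; the one bonded to C6 carries a formyl group. In both reactions C9-N5 and N8-C6 break. C9-N1 and C6-N2 each rise to a double bond, N2-N1 drops to a single bond, and N5-N8 rises to a triple bond. The one group changed is the substituent on the saturated carbon bonded to C9: an ethyl group in the ethyl member, a methoxy group in the methoxy member. That carbon keeps all its bonds, and the group stands next to C9, an atom that loses a bond. The products are dinitrogen and a six-membered ring with two adjacent nitrogen atoms and two carbon-nitrogen double bonds.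

For either member a barrier is the height above the reactant at its lowest located minimum; each structure is the one optimised at B3LYP-D3(BJ)/def2-SVP, whatever the level of its energy; which barrier is the lower is said only for gaps over 1.0 kcal/mol; all barriers here are electronic energies in the gas phase. At B3LYP-D3(BJ)/def2-SVP, the ethyl member has a barrier of 9.7 kcal/mol and the methoxy member one of 8.5 kcal/mol: the two lie 1.2 kcal/mol apart, and the methoxy member has the lower barrier. At B3LYP-D3(BJ)/def2-TZVP the calculation gives 8.4 kcal/mol for the ethyl member and 7.2 kcal/mol for the methoxy member; between the two lies a gap of 1.2 kcal/mol, the methoxy member being the lower. With the change of level the ethyl member's barrier moves by -1.3 kcal/mol and the methoxy member's by -1.3 kcal/mol: taken as the methoxy member's barrier less the ethyl member's, the gap is -1.2 kcal/mol before the change and after, the same to the tenth. Across 416 counted pairs of 385 reactions in this class, the sizes of the moves have these medians: 1.3 kcal/mol for a barrier, 0.1 kcal/mol for a gap; for eight of ten gaps the move is 0.3 kcal/mol or less; of the 71 pairs with a called gap at B3LYP-D3(BJ)/def2-SVP the order is the same at B3LYP-D3(BJ)/def2-TZVP for 55, the other way round for none and too close to call for 16; this pair is one of those counted. When a further pair of the class is taken up, take the gap at B3LYP-D3(BJ)/def2-SVP as the estimate of the gap at B3LYP-D3(BJ)/def2-TZVP, usually to within 0.3 kcal/mol; a barrier by itself moves by 1.3 kcal/mol in the median, at least twice as far as a gap (0.1 kcal/mol); how true either level is lies outside these numbers. For this pair the gap's move is 0.0 kcal/mol: within the 0.3 kcal/mol that covers eight cases of ten; and the order stands: the lower barrier is the methoxy member's at B3LYP-D3(BJ)/def2-SVP and at B3LYP-D3(BJ)/def2-TZVP.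

How often such an estimate holds was counted on some computed cases of the class; for further cases it may hold less often.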